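Which bonds have to be made and broken in `[H]/N=[C:4](/C)[CH:3]=C.CCC(C)[OH:9]>>[H]/N=[C:4](/C)[O:9]C(C)CC.C=[CH2:3]`? H9-C3 and O9-C4 form, while O9-H9 and C4-C3 break.

The steps classed with this one are steps that start from two molecules, taken from a public data set and computed anew; they share one pattern of bonds with it: a carbon-hydrogen bond forms, a carbon-oxygen bond forms, a carbon-carbon bond breaks and a hydrogen-oxygen bond breaks. In the steps of one class the same bonds change and the same ones share an atom; the members have at most 10 non-hydrogen atoms.

What is the first molecule? It is `[H]/N=[C:4](/C)[CH:3]=C`, an imine with one hydrogen on its nitrogen. Its imine carbon, C4, bears a methyl group and a vinyl group. C3 is the vinyl carbon bonded to C4; it bears one hydrogen and is doubly bonded to the methylene end of the vinyl group.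

And the second molecule? It is `CCC(C)[OH:9]`, a secondary alcohol. O9 is its hydroxyl oxygen, and H9 is the hydrogen on that oxygen. The carbon bonded to O9 bears a methyl group, an ethyl group and one hydrogen.

Where do the reacting atoms come from? C3 and C4 belong to the imine, O9 and H9 to the alcohol. At the saddle point these atoms form a ring of four atoms.

What is new in the products? In `[H]/N=[C:4](/C)[O:9]C(C)CC`, C4 bears O9 where the vinyl group stood, and O9 links it to the carbon with the methyl and ethyl groups. In `C=[CH2:3]`, which is ethene, C3 bears the former H9 as well as the hydrogen it had.

Both barriers count from the separated molecules, at B3LYP-D3(BJ)/def2-SVP, with geometries and harmonic frequencies of that level, as ideal gases at 298.15 K and 1 atm each; in this class two molecules meet at the saddle point. A free energy of activation holds more than the electronic barrier: the changes in zero-point energy and thermal enthalpy, and the entropy change times minus the temperature. This step's barrier goes from 75.0 kcal/mol in electronic energy to 82.4 kcal/mol in free energy: by +7.4 kcal/mol. By itself the entropy term is +11.5 kcal/mol: two molecules that moved freely are one unit at the saddle point, and that motion is now vibration. Counted over 66 of the class's steps, the correction has a median of +7.8 kcal/mol; the middle four fifths reach from +6.5 kcal/mol to +9.8 kcal/mol; the step told here lies inside that range. An estimate for a further step of the class: its electronic barrier and 7.8 kcal/mol on top, give or take 2.0 kcal/mol; at least four counted steps in five bear that out. The rule's answer for this step is 82.8 kcal/mol, the calculated barrier 82.4 kcal/mol; they part by 0.4 kcal/mol: inside the margin. This step's electronic barrier is better taken from ωB97M-V/def2-TZVP, which on the same geometries gives 84.4 kcal/mol.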